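Let us start at the board with the groups that touch the reacting atoms. We draw the phenyl case whole: `c1ccc([N+:6](=[CH2:7])[O-:4])cc1.FC[C:1]#[CH:8]>>FC[C:1]1=[CH:8][CH2:7][N:6](c2ccccc2)[O:4]1`. On the left stands the nitrone `[CH2:7]=[N+:6]([O-:4])c1ccccc1`, with a formal positive charge on N6, a formal negative charge on O4, and a double bond from N6 to the methylene carbon C7. On the right stands the alkyne `[CH:8]#[C:1]CF`, the same molecule in all four members. Its terminal carbon C8 carries one hydrogen, and its internal carbon C1 carries the fluoromethyl group. C7 bears hydrogens and nothing else, and O4 bears no group at all. The one place that varies is N6, the central atom of the chain C7, N6, O4.

What has to happen is the same everywhere. Two bonds form: C7-C8 and O4-C1. C7-N6 drops to a single bond, and the triple bond C8-C1 ends as a double bond. The atoms C7, N6, O4, C1 and C8 make up a ring of five atoms at the transition state of each member. In the drawn product `FC[C:1]1=[CH:8][CH2:7][N:6](c2ccccc2)[O:4]1`, N6 stands in the ring between O4 and C7, and it still holds its group. Neither new bond touches N6.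

Now the four groups on N6, as drawn. In the phenyl member, a ring carbon is bonded straight to N6. In `[CH2:7]=[N+:6]([O-:4])CC(=O)OC`, the (methoxycarbonyl)methyl member, a methylene carbon stands on N6 and the ester group begins on the next atom. In `[CH2:7]=[N+:6]([O-:4])CC`, the ethyl member, a methylene carbon stands on N6 and carries a methyl group. In `[CH2:7]=[N+:6]([O-:4])C1CC1`, the cyclopropyl member, N6 bears one carbon of a three-membered ring. We can sort them by what we see. Phenyl puts an unsaturated ring carbon on N6, and the other three put a saturated carbon there. Among those three, one carries an ester group, while the ethyl and cyclopropyl groups hold carbon and hydrogen alone. In every member, the attached carbon lies two bonds from C7 and two bonds from O4.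

What would a forecaster make of these drawings alone? The forecaster reasoned that the group on N6 would tune the electronic character of the dipole. It reasoned that the fluoromethyl group would leave the alkyne somewhat poor in electrons. The forecaster thought that the filled orbital of the nitrone pairing with the empty orbital of the alkyne would control the barrier. It argued that whatever enriched the dipole should bring the barrier down, and that whatever drained it or spread it over a conjugated system should push it up. Cyclopropyl should come lowest, because its bent ring orbitals would donate into the dipole. Ethyl should follow closely as a plain alkyl donor, slightly weaker in its release. The forecaster expected the ester one carbon from nitrogen to lower the energy of the filled orbital of the nitrone, which would weaken the match with the alkyne. That member should stand above the two alkyl cases. Phenyl should stand highest of all, because it would conjugate directly with the dipole and stabilise the separated nitrone. The forecaster reasoned that this conjugation would be lost at the nitrogen of the product.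

Time to bring energies to the board. Unless the sentence names something else, read every energy as electronic energy at ωB97M-V/def2-TZVP on geometries from B3LYP-D3(BJ)/def2-SVP in the gas phase and every barrier as measured from the separated molecules.

On the order of the four barriers, the blind forecast that the barriers would rise in the order the cyclopropyl member, the ethyl member, the (methoxycarbonyl)methyl member and the phenyl member does not hold: in rising order of the barrier in electronic energy above the separated molecules at ωB97M-V/def2-TZVP//B3LYP-D3(BJ)/def2-SVP in the gas phase: the phenyl member, 6.9 kcal/mol, and the (methoxycarbonyl)methyl member, 7.5 kcal/mol, about the same; the ethyl member, 10.0 kcal/mol, and the cyclopropyl member, 10.4 kcal/mol, about the same. Those four climbs span a range of 3.5 kcal/mol between the lowest and the highest value of the barrier in electronic energy above the separated molecules at ωB97M-V/def2-TZVP//B3LYP-D3(BJ)/def2-SVP in the gas phase in the series.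

Now we set the two sides of each reaction against each other. In rising order of the reaction energy in electronic energy between the separate, relaxed molecules of the two sides at ωB97M-V/def2-TZVP//B3LYP-D3(BJ)/def2-SVP in the gas phase: the phenyl member, -56.6 kcal/mol, and the (methoxycarbonyl)methyl member, -55.8 kcal/mol, about the same; the cyclopropyl member, -53.5 kcal/mol, and the ethyl member, -52.9 kcal/mol, about the same.

Does the reaction energy go along with the barrier here?

Among the four members, in every pair that differs in both, the lower barrier in electronic energy above the separated molecules at ωB97M-V/def2-TZVP//B3LYP-D3(BJ)/def2-SVP in the gas phase goes with the lower reaction energy between the separate, relaxed molecules of the two sides.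

Let us now look at the saddle point itself. For everything on the board from here on, bond orders are Wiberg bond orders in the IAO basis and charges are IAO charges, at B3LYP-D3(BJ)/def2-SVP. The transition state is early in all four members.

We take the two new bonds one at a time, and the carbon end comes up now. In rising order of the length of C7-C8 at the transition state: the cyclopropyl member, 2.10 Å; the ethyl member, 2.15 Å, and the (methoxycarbonyl)methyl member, 2.16 Å, and the phenyl member, 2.16 Å, about the same. At the oxygen end, in rising order of the length of O4-C1 at the transition state: the ethyl member, 2.19 Å, and the (methoxycarbonyl)methyl member, 2.20 Å, and the cyclopropyl member, 2.21 Å, about the same; the phenyl member, 2.25 Å.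

That leaves the two alkyne carbons, and we go through the members in turn. The phenyl member carries a charge of -0.24 e on C8 at the transition state of the phenyl member and a charge of 0.01 e on C1. In the (methoxycarbonyl)methyl member we read a charge of -0.25 e on C8 at the transition state of the (methoxycarbonyl)methyl member and a charge of 0.00 e on C1. The ethyl case shows a charge of -0.26 e on C8 at the transition state of the ethyl member and a charge of 0.00 e on C1. For the cyclopropyl group on N6, the optimised structure has a charge of -0.25 e on C8 at the transition state of the cyclopropyl member and a charge of 0.00 e on C1.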